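`FC(F)(F)[c:8]1[n:1][n:4][n:6](C2OCCO2)[n:7]1`

A trifluoromethyl group sits on C8 and a dioxolane ring on N6, and N7 stands between these two substituted atoms. The central ring of the reactant has five atoms, one carbon and four nitrogens. As drawn, the step reads `FC(F)(F)[c:8]1[n:1][n:4][n:6](C2OCCO2)[n:7]1>>FC(F)(F)[C:8]#[N+:7][N-:6]C1OCCO1.[N:1]#[N:4]`. As drawn, from left to right, this step is a loss of dinitrogen from a 2,5-disubstituted tetrazole to a nitrile imine. Two bonds break, C8-N1 and N6-N4. N1 and N4 leave as dinitrogen, while C8, N7 and N6 stay joined in a chain that carries both groups, with a triple bond drawn between C8 and N7.

From these structures the forecaster argued that the barrier should pay for a lost ring and a cumulated dipole. It reasoned that the trifluoromethyl group should stabilize the developing negative charge and, probably mistakenly, that the dioxolane carbon should help the positive end of the dipole; that carbon is inductively withdrawing and sits on N6, the end drawn as negative. The forecaster concluded that these two effects would shave some energy off what an unsubstituted ring would need. The forecaster argued that N6-N4 should stretch first because a nitrogen-nitrogen bond of the ring should be the weaker one and because N6 would supply the lone pair of the anionic end. C8-N1 should lag and should cleave as the triple bond to N7 forms. The forecaster pictured bond breaking going on while that triple bond was still forming; it concluded that the transition state would be central. The forecaster expected a single concerted passage in one stage with no intermediate.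

Energies are given in electronic energy at B3LYP-D3(BJ)/def2-SVP in the gas phase, unless something else is named, and a barrier is counted from the minimum at the reactant end of the path. Throughout, the bond orders are of Wiberg's kind, in the IAO basis. In the calculation, the bonds to look at are C8-N1 and N6-N4: 51% into the stretch of the path in which the bonds change, the electronic energy at B3LYP-D3(BJ)/def2-SVP in the gas phase stands at 37.9 kcal/mol above the minimum at the reactant end of the path; C8-N1 is 1.52 Å long (bond order 0.91), N6-N4 is 2.19 Å long (0.41).

Do these two bonds change together or one after the other? The blind forecast that N6-N4 would change before C8-N1 along the path holds: along the path C8-N1 lags behind N6-N4. For the two bonds taken singly, N6-N4 reaches half of its change at 27% of the stretch of the path in which the bonds change, and C8-N1 reaches half of its change at 59% of that stretch.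

How does the path run as a whole? The blind forecast that the path would run in one stage does not hold: the path runs in two stages through a single transition state, with no minimum between them.

Where does the transition state lie? The transition state comes at 64% of the stretch of the path in which the bonds change. The blind forecast that the transition state would be central does not hold: judged by how far the bond changes have come, the transition state is late. The climb to the transition state comes out as a barrier of 42.7 kcal/mol in electronic energy above the minimum at the reactant end of the path at B3LYP-D3(BJ)/def2-SVP in the gas phase, next to a barrier of 49.9 kcal/mol in electronic energy above the minimum at the reactant end of the path at ωB97M-V/def2-TZVP//B3LYP-D3(BJ)/def2-SVP in the gas phase. On the height of the barrier, the blind forecast of 40.0 kcal/mol for the barrier in electronic energy above the minimum at the reactant end of the path at B3LYP-D3(BJ)/def2-SVP in the gas phase came out 2.7 kcal/mol too low.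

Past the transition state, the labels to watch remain C8-N1 and N6-N4: 98% into the stretch of the path in which the bonds change, the electronic energy at B3LYP-D3(BJ)/def2-SVP in the gas phase stands at 31.4 kcal/mol above the minimum at the reactant end of the path; C8-N1 is 2.34 Å long (bond order 0.09), N6-N4 is 2.55 Å long (0.07). At 98% of that stretch the path is not yet at its end: the energy there lies 11.0 kcal/mol above the minimum at the product end of the path. The calculation gives a reaction energy of 20.4 kcal/mol in electronic energy between the minima at the two ends of the path at B3LYP-D3(BJ)/def2-SVP in the gas phase.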